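`CS[C:8](=[S:5])[O:2][C:7](C)(C)[CH2:3]CC#N`

A: Start with the groups. C7 carries two methyl groups and O2. O2 is bonded to C8, and C8 carries S5 as a thiocarbonyl sulfur and a methylthio group. C3 sits beside C7 and carries H3, a second hydrogen and a cyanomethyl group.

B: Write out the step with its labels.

A: Drawn that way, it runs `CS[C:8](=[S:5])[O:2][C:7](C)(C)[CH2:3]CC#N>>CS[C:8]([SH:5])=[O:2].C[C:7](C)=[CH:3]CC#N`. The step drawn here, read from left to right, is a Chugaev elimination.

B: Which bonds change on the way across?

A: The H3-S5 bond forms, H3-C3 breaks and C7-O2 breaks. C3-C7 rises to a double bond, O2-C8 rises to a double bond, and C8-S5 drops to a single bond. At the transition state the reacting atoms form a ring of six atoms.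

B: How high is that saddle point? And which kind of energy, counted from which zero, earns the name barrier?

A: Take one convention to begin with: energies are given in electronic energy at ωB97M-V/def2-TZVP//B3LYP-D3(BJ)/def2-SVP in the gas phase and a barrier is counted from the reactant at its lowest located minimum, unless something else is named. On that footing, the calculation assigns the saddle point a barrier of 33.9 kcal/mol above the reactant at its lowest located minimum, in electronic energy at ωB97M-V/def2-TZVP//B3LYP-D3(BJ)/def2-SVP in the gas phase.

B: What happens once zero-point energy enters?

A: The step then shows a barrier of 29.6 kcal/mol above the reactant at its lowest located minimum, in electronic energy with zero-point energy at ωB97M-V/def2-TZVP//B3LYP-D3(BJ)/def2-SVP in the gas phase.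

B: And the thermal terms?

A: Next comes a barrier of 30.1 kcal/mol above the reactant at its lowest located minimum, in enthalpy at ωB97M-V/def2-TZVP//B3LYP-D3(BJ)/def2-SVP in the gas phase. Beyond that, the computed step has a barrier of 27.0 kcal/mol above the reactant at its lowest located minimum, in free energy (harmonic, 1 atm) at ωB97M-V/def2-TZVP//B3LYP-D3(BJ)/def2-SVP in the gas phase.

B: That treats every soft vibration as harmonic. What does the treatment after Grimme do with them?

A: It places each vibration's entropy between that of a harmonic oscillator and that of a free rotor, the softer the vibration the closer to the rotor, while zero-point energy and enthalpy stay harmonic. With it, the step shows a barrier of 28.3 kcal/mol above the reactant at its lowest located minimum, in free energy (low modes after Grimme, 1 atm) at ωB97M-V/def2-TZVP//B3LYP-D3(BJ)/def2-SVP in the gas phase.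

B: Now change the standard state. What do the two treatments give?

A: The harmonic one gives a barrier of 27.0 kcal/mol above the reactant at its lowest located minimum, in free energy (harmonic, 1 M) at ωB97M-V/def2-TZVP//B3LYP-D3(BJ)/def2-SVP in the gas phase. The treatment after Grimme gives a barrier of 28.3 kcal/mol above the reactant at its lowest located minimum, in free energy (low modes after Grimme, 1 M) at ωB97M-V/def2-TZVP//B3LYP-D3(BJ)/def2-SVP in the gas phase.

B: Is there another place to start the count?

A: Yes, the path itself supplies one. Counted from there, the step has a barrier of 32.0 kcal/mol above the minimum at the reactant end of the path, in electronic energy at ωB97M-V/def2-TZVP//B3LYP-D3(BJ)/def2-SVP in the gas phase.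

B: Where does the step lead?

A: The path shows a reaction energy of 5.4 kcal/mol between the minima at the two ends of the path, in electronic energy at ωB97M-V/def2-TZVP//B3LYP-D3(BJ)/def2-SVP in the gas phase. It also shows a reaction energy of 4.3 kcal/mol between the minima at the two ends of the path, in electronic energy at B3LYP-D3(BJ)/def2-SVP in the gas phase.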